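`C[C:1]1=[CH:4][CH:8]=[CH:9]C1.C1COC([CH:6]=[O:3])O1>>C[C@@:1]12C[C@@H:9]([CH:8]=[CH:4]1)[C@@H:6](C1OCCO1)[O:3]2`

`C[C:1]1=[CH:4][CH:8]=[CH:9]C1.FC(F)[CH:6]=[O:3]>>C[C@:1]12C[C@H:9]([CH:8]=[CH:4]1)[C@H:6](C(F)F)[O:3]2`

One class holds both reactions shown: taken from left to right as drawn, either one is a hetero-Diels-Alder reaction of a diene with a heterodienophile.

A single group separates the 1,3-dioxolan-2-yl member from the difluoromethyl member: the group on C6, a 1,3-dioxolan-2-yl ring in the one and a difluoromethyl group in the other. The left-hand side of each reaction holds two separate molecules. Common to both members is `C[C:1]1=[CH:4][CH:8]=[CH:9]C1`, a five-membered ring with a methyl group on C1 and double bonds at C4-C1 and C9-C8. Its partner is an aldehyde with C6 doubly bonded to O3: `[O:3]=[CH:6]C1OCCO1` in the 1,3-dioxolan-2-yl member, `[O:3]=[CH:6]C(F)F` in the difluoromethyl member. The right-hand side holds one bicyclic molecule, `C[C@:1]12[CH:4]=[CH:8][C@H:9](C1)[C@@H:6](C1OCCO1)[O:3]2` and `C[C@@:1]12[CH:4]=[CH:8][C@@H:9](C1)[C@H:6](C(F)F)[O:3]2` respectively. Two bonds form, C9-C6 and C1-O3, and they close a six-membered ring of C1, C4, C8, C9, C6 and O3, bridged by the methylene carbon between C1 and C9. C4-C1 drops to a single bond, C9-C8 drops to a single bond, and C6-O3 drops to a single bond, while C8-C4 rises to a double bond. The changed group stands directly on C6, an atom whose bonds change, on both sides of each reaction. Its two oxygens or two fluorines stand on the group's carbon attached to C6.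

Both reaction energies are defined alike: the difference between the separate, relaxed molecules of the two sides, with the left-hand side subtracted; the structures of reactants and products were optimised once, at B3LYP-D3(BJ)/def2-SVP, and both levels use them; two reaction energies within 1.0 kcal/mol of each other are too close to call; otherwise the more negative one is named as the lower; only the level changes; the reaction energies stay electronic and in the gas phase.

At B3LYP/def2-SVP the 1,3-dioxolan-2-yl member shows a reaction energy of -7.7 kcal/mol, the difluoromethyl member one of -11.7 kcal/mol; the two differ by 4.0 kcal/mol, with the difluoromethyl member the lower.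

The reaction energies at B3LYP-D3(BJ)/def2-SVP are -16.6 kcal/mol (the 1,3-dioxolan-2-yl member) and -18.7 kcal/mol (the difluoromethyl member); the difference comes to 2.1 kcal/mol, and the lower value belongs to the difluoromethyl member.

The difference, the difluoromethyl member's reaction energy less the 1,3-dioxolan-2-yl member's, is itself a reaction energy: that of a formal exchange, the difluoromethyl member's reaction run forwards and the 1,3-dioxolan-2-yl member's run backwards.

On going from B3LYP/def2-SVP to B3LYP-D3(BJ)/def2-SVP the reaction energy of the 1,3-dioxolan-2-yl member shifts by -8.9 kcal/mol, the one of the difluoromethyl member by -7.0 kcal/mol; the difference reads -4.0 kcal/mol at B3LYP/def2-SVP and -2.1 kcal/mol at B3LYP-D3(BJ)/def2-SVP and so changes by 1.9 kcal/mol.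

Within the class (1,499 counted pairs from 1,358 reactions), the median sizes are 6.8 kcal/mol for the shift of a reaction energy and 0.4 kcal/mol for the change of a difference; in eight pairs out of ten the change stays at 1.3 kcal/mol or less; a lower member can be named at B3LYP/def2-SVP in 1,148 pairs: at B3LYP-D3(BJ)/def2-SVP the same member is lower in 1,013, the other in 6, and the call is too close in 129; the pairs counted for the class include this pair.

If a pair is a new one of this class, estimate the difference at B3LYP-D3(BJ)/def2-SVP by the one at B3LYP/def2-SVP; eight times out of ten the two lie within 1.3 kcal/mol; the lower member stays the lower in 1,013 of 1,148 pairs that can be ranked; single reaction energies are shifted at least twice as much, 6.8 kcal/mol against 0.4 kcal/mol in the median; the accuracy of either level is not what these counts test.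

For this pair the rule is off by 1.9 kcal/mol, a miss outside the 1.3 kcal/mol that covers eight pairs in ten; and the difluoromethyl member keeps the lower reaction energy from B3LYP/def2-SVP to B3LYP-D3(BJ)/def2-SVP.

How often such an estimate holds was counted on some computed cases of the class; for further cases it may hold less often.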